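Which bonds change in the step `N=[C:7]=[CH2:4].[H]/N=C(/C)[CH2:3][CH3:2]>>[H]/N=[CH:7]/[CH3:4].[H]/N=C(/C)[CH:3]=[CH2:2]`, what does its barrier come to in two kinds of calculation, and where does it stand among steps of its class? The bonds to be made are C4-H2 and C7-H3; the bonds to be broken are C2-H2 and C3-H3. What is called its class here: steps of two public data sets, computed anew, whose bonds form, break and change in order between the same elements and in the same pattern as this one's. One reactant is the ketenimine `N=[C:7]=[CH2:4]`, a cumulated chain of three heavy atoms: the nitrogen, which carries one hydrogen, is double-bonded to C7, and C7 is double-bonded to C4. C7 bears no hydrogen; its only neighbours are the nitrogen and C4. C4 is a methylene end with two hydrogens. The other reactant is the imine of butanone, `[H]/N=C(/C)[CH2:3][CH3:2]`: its imine carbon carries a nitrogen with one hydrogen, a methyl group and an ethyl chain. C3 is the methylene carbon of that chain, joined to the imine carbon and bearing H3 and one further hydrogen; C2 is the terminal methyl carbon, bearing H2 and two further hydrogens. Neither molecule has a formal charge. The imine gives up two hydrogens from neighbouring carbons, and the ketenimine takes up both across C4-C7: H2 passes from C2 to C4, and H3 passes from C3 to C7. In the same step C3-C2 rises to a double bond and C4-C7 drops to a single bond. Both carbon-nitrogen double bonds stay as drawn. At the saddle point the reacting atoms form a ring of six atoms: C3, H3, C7, C4, H2 and C2. The products are ethanimine, in which C7 now bears the former H3 and C4 is a methyl carbon holding the former H2, and an imine in which C3 and C2 make up a vinyl group on the imine carbon. Barriers from the separated molecules, in electronic energy, in the gas phase, on geometries optimised at B3LYP-D3(BJ)/def2-SVP. This step's barrier is 57.3 kcal/mol at M06-2X/def2-TZVP and 57.4 kcal/mol at ωB97M-V/def2-TZVP: it moves by +0.1 kcal/mol. The class's own record, 71 steps computed alike: a median move of +0.4 kcal/mol, eight of ten from -0.2 kcal/mol to +1.1 kcal/mol: this step lies inside that span. The class's median move, +0.4 kcal/mol, is small: what counts on a next step of this class computed alike is the allowance: the barrier at M06-2X/def2-TZVP with the median added came within 0.7 kcal/mol of the barrier at ωB97M-V/def2-TZVP in eight of ten or more of these steps. This step's own sum, 57.7 kcal/mol, misses its barrier at ωB97M-V/def2-TZVP by 0.3 kcal/mol: within the allowance; taken as it is, the barrier at M06-2X/def2-TZVP misses that at ωB97M-V/def2-TZVP by 0.1 kcal/mol; this step is one of the 71 steps counted.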